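Student: Given `CC/[CH:1]=[N+:3](/C)[O-:5].CO/[CH:8]=[CH:4]/C#N>>CC[C@H:1]1[N:3](C)[O:5][C@H:8](OC)[C@H:4]1C#N`, which bonds change, how high is the barrier, and where along the path does the transition state lie?

Tutor: Let us go through it patiently, and start at the reactant end, with the two molecules as drawn. One partner is `CC/[CH:1]=[N+:3](/C)[O-:5]`. C1 carries an ethyl group and a hydrogen and is double-bonded to N3. N3 carries a methyl group and a formal positive charge, and O5, attached to N3, carries a formal negative charge. The other partner is `CO/[CH:8]=[CH:4]/C#N`. C8 carries a methoxy group, C4 carries a cyano group, and a double bond joins C4 and C8. The step drawn here, read from left to right, is a 1,3-dipolar cycloaddition of a nitrone to an alkene.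

Now notice how the atoms pair up. C1 and O5 are the two ends of the chain C1, N3, O5, and C4 and C8 are the two ends of the double bond, so each end of one partner can meet an end of the other. The product `CC[C@@H:1]1[C@H:4](C#N)[C@@H:8](OC)[O:5][N:3]1C` holds a five-membered ring of three carbons, one nitrogen and one oxygen. Going round that ring you meet C1, N3, O5, C8 and C4. Two bonds form: C1-C4 and O5-C8. C1-N3 drops to a single bond, and C4-C8 drops to a single bond. The ethyl group stays on C1, the methyl group on N3, the methoxy group on C8 and the cyano group on C4. The transition state on this path is exo, with the cyano group as the reference group. Along the path the bonds change in one stage.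

Two conventions come next. For the energies, unless something else is named, barriers are counted from the complex of the two partners and given in electronic energy, in the gas phase, at B3LYP-D3(BJ)/def2-SVP. For the atoms and bonds, charges are IAO charges and bond orders are Wiberg bond orders in the IAO basis.

What separates C1 from C4, and O5 from C8, on the climb? 25% of the way along the stretch of the path in which the bonds change, the electronic energy at B3LYP-D3(BJ)/def2-SVP in the gas phase lies 11.9 kcal/mol above the complex of the two partners; C1-C4 measures 2.57 Å (bond order 0.10), O5-C8 measures 2.26 Å (0.16).

How high is the top of the path? The calculation gives a barrier of 17.7 kcal/mol at B3LYP-D3(BJ)/def2-SVP in the gas phase, in electronic energy, above the complex of the two partners. Beside it stands a barrier of 19.9 kcal/mol at ωB97M-V/def2-TZVP//B3LYP-D3(BJ)/def2-SVP in the gas phase, in electronic energy, above the complex of the two partners.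

Where does the transition state lie? 51% of the stretch of the path in which the bonds change lies before the transition state.

How far have the bond changes come there? Judged by how far the bond changes have come, the transition state is early.

Now look at C1-C4 and O5-C8 once more, on the other side of the top. 74% of the way along the stretch of the path in which the bonds change, the electronic energy at B3LYP-D3(BJ)/def2-SVP in the gas phase lies 10.3 kcal/mol above the complex of the two partners; C1-C4 measures 2.00 Å (bond order 0.65), O5-C8 measures 1.72 Å (0.69).

The point at 74% of that stretch is not the path's end: its energy stands 26.6 kcal/mol above the minimum at the product end of the path. The calculation finds a -16.3 kcal/mol reaction energy at B3LYP-D3(BJ)/def2-SVP in the gas phase, in electronic energy, between the minima at the two ends of the path.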